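`O[C:8](O)=[O:7].C=[C:2]=[C:3]=O`

Two hydroxyl groups sit on C8 and a methylene group sits on C2 in the step drawn as `O[C:8](O)=[O:7].C=[C:2]=[C:3]=O>>C=[C:2]1[C:3](=O)[O:7][C:8]1(O)O`. The steps of one class all share one pattern of changing bonds between the same elements; in this step a carbon-carbon bond forms, a carbon-oxygen bond forms, a carbon-carbon double bond becomes a single bond and a carbon-oxygen double bond becomes a single bond; the members are steps that start from two molecules, taken from a public data set and computed anew. In the steps of one class the same bonds change and the same ones share an atom; the members have at most 10 non-hydrogen atoms. One molecule is carbonic acid, in which C8 also holds a double bond to O7, the one oxygen of the three that carries no hydrogen. The other is methyleneketene, a chain of three carbons closed by an oxygen and joined throughout by cumulated double bonds: C2 stands between the methylene carbon and C3, double-bonded to each, and C3 holds a double bond to the terminal oxygen. No hydrogen atom sits on C2, C3 or C8. Two bonds form: C8-C2 joins the carbon of the acid to the inner carbon of the chain, and O7-C3 joins the oxygen of the acid to the carbon that bears the terminal oxygen. In the same step C3-C2 drops to a single bond and C8-O7 drops to a single bond. At the saddle point the reacting atoms form a ring of four atoms. The product holds a new four-membered lactone ring, in which C2 bears an exocyclic methylene group, C3 a carbonyl oxygen, and C8 its two hydroxyl groups. Electronic energies in the gas phase, barriers from the separated molecules; both levels on geometries from B3LYP-D3(BJ)/def2-SVP. -4.6 kcal/mol: by so much this step's barrier moves from B3LYP/def2-SVP, 30.6 kcal/mol, to B3LYP-D3(BJ)/def2-SVP, 26.0 kcal/mol. Its class, 193 steps computed alike, has a median of -5.7 kcal/mol for that change, with eight of ten from -7.1 kcal/mol to -4.8 kcal/mol: this step lies over the upper end of that span. For a next step computed alike expect the barrier at B3LYP-D3(BJ)/def2-SVP within 1.4 kcal/mol of its barrier at B3LYP/def2-SVP plus the class's median: of the steps counted, eight of ten or more bear that out. 4.6 kcal/mol is this step's miss with nothing added, 1.1 kcal/mol its miss with the median added (30.6 kcal/mol gives 24.9 kcal/mol, against 26.0 kcal/mol at B3LYP-D3(BJ)/def2-SVP); the second is within the allowance; the allowance is the greater distance from the median to an end of the span, so a step past the end nearer the median may still lie within it. This step is itself among the 193 steps counted.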